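Which bonds have to be made and which broken can be read from the labels in `c1ccc(C[C:6]#[CH:2])nc1.C[S:7][OH:5]>>C[S@@:7](/[CH:2]=[CH:6]/Cc1ccccn1)=[O:5]`. The step drawn here, read from left to right, is a syn addition of a sulfenic acid to an alkyne over five centres, giving the vinyl sulfoxide. Two molecules stand on the left. In the alkyne, C2 bears one hydrogen and is joined by a triple bond to C6, and C6 bears a methylene group that links it to the ring carbon next to the nitrogen of a pyridine ring. In the sulfenic acid, S7 bears a methyl group and a single bond to O5, and O5 carries H5. One molecule stands on the right, the vinyl sulfoxide. Two bonds form and one breaks: C6-H5 forms, C2-S7 forms, and O5-H5 breaks, as H5 passes from O5 to C6. C6-C2, a triple bond on the left, is drawn as a double bond on the right. C2 now carries S7 and its own hydrogen, and C6 carries the former H5 and the methylene group. S7 and the methylene group stand trans across that double bond, which places H5 on the side of S7. The bond between sulfur and oxygen is drawn double in the product, and S7 is drawn as a stereocentre bearing the methyl group, C2 and O5. The energies are electronic, in the gas phase; the two levels differ in how the energy is computed, not in the structures: the geometries are those of B3LYP-D3(BJ)/def2-SVP; each reaction energy is taken between the separate, relaxed molecules of the two sides. For this step the calculation gives a reaction energy of -25.0 kcal/mol at B3LYP-D3(BJ)/def2-SVP and of -30.2 kcal/mol at ωB97M-V/def2-TZVP: a shift of -5.2 kcal/mol. Within the class, over 289 counted steps, the shift has its median at -4.4 kcal/mol; -5.1 kcal/mol to -2.8 kcal/mol holds eight of ten; among those counted, this step lies under that span. Given a further step of the class, take 4.4 kcal/mol off its reaction energy at B3LYP-D3(BJ)/def2-SVP to estimate the one at ωB97M-V/def2-TZVP, with a margin of 1.6 kcal/mol (how far that span reaches from its median); it is the shift's spread that the margin measures: how near either level comes to the true value is another matter. On this step: -25.0 kcal/mol less 4.4 kcal/mol gives -29.4 kcal/mol, where ωB97M-V/def2-TZVP gives -30.2 kcal/mol, 0.8 kcal/mol away, inside the margin; since the margin is the span's longer side, a step beyond the end nearer the median can still lie inside it.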